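`CC(=O)[C:1]#[N+:9][O-:5].FC(F)(F)[C:3]#[CH:4]`

Two bonds have to be made here, C1-C4 and O5-C3, and none has to be broken outright: `CC(=O)[C:1]#[N+:9][O-:5].FC(F)(F)[C:3]#[CH:4]>>CC(=O)[c:1]1[n:9][o:5][c:3](C(F)(F)F)[cH:4]1`. As drawn, from left to right, this step is a 1,3-dipolar cycloaddition of a nitrile oxide to an alkyne.

The nitrile oxide `CC(=O)[C:1]#[N+:9][O-:5]` has a three-atom unit, C1, N9 and O5, with C1 triple-bonded to N9, a formal plus charge on N9 and a formal minus charge on O5. C1 carries an acetyl group, attached through its carbonyl carbon, and that is its one substituent. N9 carries nothing beyond C1 and O5. The alkyne `[CH:4]#[C:3]C(F)(F)F` has its triple bond between C3 and C4. C3 carries the trifluoromethyl group, and C4 is the terminal carbon, with one hydrogen.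

Note the pairing as drawn: the oxygen end, O5, bonds to C3, the carbon with the trifluoromethyl group, and the carbon end, C1, bonds to the terminal carbon C4. N9-O5 is drawn single on both sides of the arrow. C1-N9 and C4-C3 are both drawn triple on the left and are ring bonds on the right. No bond inside the acetyl group or the trifluoromethyl group is among those that change. At the saddle point the reacting atoms C1, N9, O5, C3 and C4 form a ring of five atoms.

New in the product `CC(=O)[c:1]1[cH:4][c:3](C(F)(F)F)[o:5][n:9]1` is a five-membered ring, and the formal charges are gone: C1 now bears the acetyl group, N9 and C4, while C3 bears the trifluoromethyl group, O5 and C4, and C4 keeps its hydrogen between them.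

Both barriers are electronic energies in the gas phase, counted from the separated molecules, on geometries from B3LYP-D3(BJ)/def2-SVP. This step's barrier reads 11.4 kcal/mol at M06-2X/def2-TZVP and 9.4 kcal/mol at ωB97M-V/def2-TZVP, a move by -2.0 kcal/mol. For that change the class's median is -2.9 kcal/mol over 111 steps computed alike; eight of ten lie between -3.8 kcal/mol and -1.5 kcal/mol; this step lies inside that span. In eight of ten or more of these steps the class's median, added to the barrier at M06-2X/def2-TZVP, gave the barrier at ωB97M-V/def2-TZVP to within 1.4 kcal/mol: on a next step of the class computed alike allow for that much. On this step itself 11.4 kcal/mol with the median added gives 8.5 kcal/mol, 0.9 kcal/mol from the 9.4 kcal/mol at ωB97M-V/def2-TZVP: within that allowance; taken as it is, the barrier at M06-2X/def2-TZVP misses that at ωB97M-V/def2-TZVP by 2.0 kcal/mol; this step is itself among the 111 steps counted.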